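Two bonds have to be made in `CC/[CH:7]=[N+:2](/C)[CH2-:9].CO[C:1](C)=[CH2:6]>>CC[C@@H:7]1[N:2](C)[CH2:9][C@:1](C)(OC)[CH2:6]1`: C7-C6 and C9-C1. The step drawn here, read from left to right, is a 1,3-dipolar cycloaddition of an azomethine ylide to an alkene.

What does each molecule bring to those bonds? In the ylide, N2 carries a formal positive charge, a methyl group and a double bond to C7. C7 bears an ethyl group and one hydrogen. C9 is a methylene end with a formal negative charge. In the alkene, C1 bears a methoxy group and a methyl group, and C6 is a methylene end joined to C1 by the double bond.

Is any bond broken outright? None is drawn that way. C7-N2 drops to a single bond, and C6-C1 drops to a single bond.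

What is new in the product? C7-C6 and C9-C1 close a five-membered ring, a pyrrolidine. C7 and C1 are now stereocentres, and N2 is a neutral tertiary amine nitrogen, with the formal charges gone.

What shape do the reacting atoms take at the saddle point? They form a ring of five atoms, endo with methyl as the reference group.

Measured from the separated molecules, the two barriers share one level, B3LYP-D3(BJ)/def2-SVP in the gas phase, which also gave geometries and harmonic frequencies; in this class two molecules meet at the saddle point. Zero-point energy is what a molecule's vibrations keep at absolute zero; a barrier takes in its change from starting point to saddle point. A correction of +2.0 kcal/mol leads from this step's barrier of 5.2 kcal/mol in electronic energy to 7.2 kcal/mol with zero-point energy. 170 steps counted for the class: a median correction of +1.5 kcal/mol, four in five between +1.1 kcal/mol and +1.9 kcal/mol; this step's correction lies over that range. A margin of 0.4 kcal/mol around the electronic barrier plus 1.5 kcal/mol took in at least four in five of these steps: keep it for a further step. This step's own sum, 6.7 kcal/mol, misses the computed 7.2 kcal/mol by 0.5 kcal/mol: outside the margin.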